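The forecaster pictured a boron group walking along an allyl chain in `Cl[B:5](Cl)[CH2:1]/[CH:8]=[CH:4]/c1cccnc1>>Cl[B:5](Cl)[C@H:4](c1cccnc1)[CH:8]=[CH2:1]`. I read the drawing before anything else. B5 carries two chlorines and one carbon, C1. C1 is a methylene carbon joined to C8. C8 and C4 share the double bond. C4 bears a hydrogen and a pyridyl ring. On the right side B5 sits on C4. The boron still has its two chlorines. C1 is now a terminal methylene end, double-bonded to C8. C4 has become a stereocentre. That settles the bookkeeping. B5-C4 forms. B5-C1 breaks. C1-C8 rises to a double bond. C8-C4 drops to a single bond. No bond of the pyridyl ring changes as drawn.

As drawn, from left to right, this step is a 1,3-borotropic shift of an allylboron compound.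

Now I follow the forecaster's chain of thought, one link at a time. The forecaster reasoned that boron would keep an empty p orbital all along the path. It pictured a compact cyclic transition state with boron bridging C1 and C4. The forecaster expected the three carbons to carry anion-like allyl character, with boron as the electrophilic migrating centre. The forecaster reasoned that the empty orbital would touch the allyl pi system at every point, and that this contact would make the shift easy. The forecaster argued that the two chlorines would feed lone-pair density into that orbital, and that this would raise the barrier somewhat. It reasoned that the pyridyl ring would stabilize negative charge on C4, and that this would offset part of the chlorine effect. The forecaster judged that the ring's conjugation with the alkene would be lost in the product. It concluded that the product should lie uphill of the reactant, and that the transition state should be late. It expected both boron-carbon distances to be long and close to each other. It expected the forming bond to C4 to be the shorter of the two.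

I turn to the calculation. I fix the convention before any energy. Unless something else is named, an energy here is an electronic energy with zero-point energy at ωB97M-V/def2-TZVP on geometries from B3LYP-D3(BJ)/def2-SVP in the gas phase and a barrier is counted from the minimum at the reactant end of the path.

How high is the climb? The calculation gives a barrier that comes to 22.1 kcal/mol above the minimum at the reactant end of the path, in electronic energy with zero-point energy at ωB97M-V/def2-TZVP//B3LYP-D3(BJ)/def2-SVP in the gas phase. The blind forecast of 19.0 kcal/mol for the barrier in electronic energy with zero-point energy above the minimum at the reactant end of the path at ωB97M-V/def2-TZVP//B3LYP-D3(BJ)/def2-SVP in the gas phase was 3.1 kcal/mol too low.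

The two ends of the path come next. I note a reaction energy that comes to 4.8 kcal/mol between the minima at the two ends of the path, in electronic energy with zero-point energy at ωB97M-V/def2-TZVP//B3LYP-D3(BJ)/def2-SVP in the gas phase.

Now the saddle point itself. I find a single imaginary frequency of 359i cm-1 there. The path has a single stage.

I take the breaking bond next. I start with B5-C1 measuring 1.57 Å at the reactant end of the path. The optimised transition state has B5-C1 measuring 1.89 Å at the transition state. The forecast of 2.22 Å for B5-C1 was 0.33 Å too long.

The forming bond is my next item. The same structure has B5-C4 measuring 1.76 Å. The forecast of 2.12 Å for B5-C4 was 0.36 Å too long. B5-C1 at the transition state, 1.89 Å, is longer than B5-C4, 1.76 Å. The path ends with B5-C4 measuring 1.58 Å at the product end of the path.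

Bond orders now. By bond order is meant the Wiberg bond order in the IAO basis, by charge the IAO charge, at B3LYP-D3(BJ)/def2-SVP. For the two boron-carbon bonds I read a bond order of 0.63 for B5-C4 at the transition state and a bond order of 0.52 for B5-C1. Along the carbon chain I read a bond order of 1.35 for C1-C8 and a bond order of 1.16 for C8-C4.

The imaginary mode deserves a look as well. B5-C1 makes up 68% of the stretching of the two forming and breaking bonds in the imaginary mode, and B5-C4 makes up 32% of the stretching of the two forming and breaking bonds in the imaginary mode.

How far has each bond come? B5-C4 stands at 66% of its change in bond order at the transition state. B5-C1 stands at 49% of its change in bond order. At the transition state, B5-C4 is further along than B5-C1. I also record a synchronicity of 0.85 at the transition state. On average the two forming and breaking bonds stand at 57% of their change in bond order at the transition state.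

Now the look of the transition state. The blind forecast that the transition state would be late does not hold: the saddle point is central.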